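Start with what you can read off the drawing, the groups on and next to the reacting atoms: `C/[C:9](=[N:1]\c1ccoc1)[O:8][c:2]1ccccc1>>C[C:9]([N:1](c1ccoc1)[c:2]1ccccc1)=[O:8]`. The step drawn here, read from left to right, is a Chapman rearrangement. What sits on C9? You find a methyl group, a double bond to N1 and a single bond to O8, and this carbon is the centre of the reactant, a phenyl imidate. And on its two neighbours? N1 carries the furan ring, a five-membered ring with one oxygen, joined through a ring carbon that has no bond to that ring oxygen. O8 carries the phenyl ring, a six-membered ring of carbons, joined through C2. So you have a chain of three atoms, N1, C9 and O8, with a ring at each end, and neither N1 nor O8 bears a hydrogen. Now hold the two sides against each other. Are any atoms gained or lost? None: the two structures are isomers. Which bonds change, then? C2-O8 breaks and C2-N1 forms, which moves the phenyl ring from oxygen to nitrogen. In the same step, O8-C9 rises to a double bond and C9-N1 drops to a single bond. What is new in the product? O8 is now a carbonyl oxygen on C9, and N1 bears three groups, C9, the furan ring and the phenyl ring, which makes the product a tertiary amide. C2 is the one ring atom that changes its partner. The methyl group stays on C9, and the furan ring stays on N1.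

The geometries come from B3LYP-D3(BJ)/def2-SVP; the barriers, electronic energies in the gas phase, count from the reactant at its lowest located minimum. -3.2 kcal/mol: by so much this step's barrier moves from M06-2X/def2-TZVP, 46.1 kcal/mol, to ωB97M-V/def2-TZVP, 42.9 kcal/mol. The class's own record, 102 steps computed alike: a median move of -3.0 kcal/mol, eight of ten from -3.7 kcal/mol to -2.7 kcal/mol: this step lies inside that span. What to allow for on a next step of this class computed alike: 0.7 kcal/mol around the barrier at M06-2X/def2-TZVP with the class's median added, as in eight of ten or more of these steps. Held against this step: the sum, 43.1 kcal/mol, lies 0.2 kcal/mol from the barrier at ωB97M-V/def2-TZVP, 42.9 kcal/mol: inside the allowance.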